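Bonds to make in `CC(=O)[N-:4]/[N+:3](C)=[N:8]/C.FC[C:7]#[CH:5]>>CC(=O)[N:4]1[N:3](C)[N:8](C)[CH:5]=[C:7]1CF`: N8-C5 and N4-C7, with none to break outright. The step drawn here, read from left to right, is a 1,3-dipolar cycloaddition of an azimine to an alkyne. Left side, the azimine `C/[N:8]=[N+:3](\C)[N-:4]C(C)=O`: an open chain of three nitrogens, N4, N3 and N8. N4 carries the negative formal charge and an acetyl group. N3, the middle atom, carries the positive formal charge and a methyl group, and N8, joined to N3 by a double bond, carries the other methyl group. The alkyne `[CH:5]#[C:7]CF` is a terminal one: C5 is the end carbon and bears a hydrogen, and C7 bears a fluoromethyl group. Right side, `CC(=O)[N:4]1[C:7](CF)=[CH:5][N:8](C)[N:3]1C` is a single uncharged molecule with a five-membered ring of N4, N3, N8, C5 and C7. The new bond N8-C5 puts the methyl-bearing end of the chain on the hydrogen-bearing end of the alkyne; the new bond N4-C7 puts the acetyl-bearing nitrogen on the carbon with the fluoromethyl group. N8-N3 drops to a single bond, C5-C7 drops from a triple to a double bond, and both formal charges are gone. Each ring nitrogen in the product has three single bonds.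

The two levels differ in how the energy is computed, not in the structures: the geometries are those of B3LYP-D3(BJ)/def2-SVP; the energies are electronic, in the gas phase; reaction energies are differences between the separate, relaxed molecules of the two sides. From M06-2X/def2-TZVP to ωB97M-V/def2-TZVP this step's reaction energy goes from -65.2 kcal/mol to -67.3 kcal/mol: the reaction energy shifts by -2.1 kcal/mol. Over 413 counted steps of this class, shifts run from -3.7 kcal/mol to -1.8 kcal/mol in eight cases of ten, with a median of -2.8 kcal/mol; this step is among those counted and lies inside that span. On a further step of the class, take 2.8 kcal/mol off its reaction energy at M06-2X/def2-TZVP to estimate the one at ωB97M-V/def2-TZVP, usually to within 1.0 kcal/mol, that span's farthest reach from its median; such a margin covers the move from one level to the other and says nothing of the error left at the second. On this step: -65.2 kcal/mol less 2.8 kcal/mol gives -68.0 kcal/mol; the value computed at ωB97M-V/def2-TZVP is -67.3 kcal/mol, a gap of 0.7 kcal/mol, inside the margin.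

How often such an estimate holds was counted on some computed cases of the class; for further cases it may hold less often.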